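The exam question asks which bonds change, how they change relative to one another and how high the barrier is in the step `c1ccc([C:2](c2ccccn2)=[CH:6][CH2:8][N:7]=[N+:5]=[N-:4])nc1>>c1ccc([C:2](c2ccccn2)([N:4]=[N+:5]=[N-:7])[CH:6]=[CH2:8])nc1`.

In the reactant, C2 is an alkene carbon that carries two pyridine rings, each joined through the ring carbon next to the ring nitrogen. C2 is double-bonded to C6, which bears one hydrogen and is joined to the methylene carbon C8. C8 carries the azide group through N7, and the chain of nitrogens runs N7, N5, N4, with the formal positive charge on N5 and the formal negative charge on the terminal N4. In the product, C2 is a saturated carbon: it keeps both pyridine rings and holds the azide group through N4, while C6 and C8 make up a vinyl group. The chain of nitrogens there runs from N4 through N5 to the terminal N7, which bears the formal negative charge.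

The step drawn here, read from left to right, is a [3,3]-sigmatropic shift of an allylic azide (Winstein rearrangement). By bond order is meant the Wiberg bond order in the IAO basis.

The drawing asks for one new bond and one broken bond: N4-C2 forms and N7-C8 breaks. In the carbon chain, C6-C2 drops to a single bond and C8-C6 rises to a double bond. What the drawing leaves open can be read only from the path. Unless something else is named, an energy here is an electronic energy at B3LYP-D3(BJ)/def2-SVP in the gas phase, and a barrier is counted from the minimum at the reactant end of the path.

On the climb, the pairs to look at are C8 with N7 and C2 with N4. 23% into the stretch of the path in which the bonds change, the electronic energy at B3LYP-D3(BJ)/def2-SVP in the gas phase stands at 20.8 kcal/mol above the minimum at the reactant end of the path; N4-C2 is 2.42 Å long (bond order 0.12), N7-C8 is 1.84 Å long (0.63).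

Where on the way from N7-C8 to N4-C2 does the transition state lie? The transition state comes at 50% of the stretch of the path in which the bonds change. Judged by how far the bond changes have come at the transition state, 54% on average (under 40% early, over 60% late), the transition state is central; the per cent of the stretch says where it lies on the way, which is another measure.

How high is the barrier to the exchange of N7-C8 for N4-C2? The climb comes out as a barrier in electronic energy above the minimum at the reactant end of the path at B3LYP-D3(BJ)/def2-SVP in the gas phase that comes to 26.9 kcal/mol. Beside it stands a barrier in electronic energy above the minimum at the reactant end of the path at ωB97M-V/def2-TZVP//B3LYP-D3(BJ)/def2-SVP in the gas phase that comes to 29.7 kcal/mol.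

Do N7-C8 and N4-C2 change together or one after the other? Along the path N4-C2 lags behind N7-C8. In figures, N7-C8 reaches half of its change at 33% of the stretch of the path in which the bonds change, and N4-C2 reaches half of its change at 62% of that stretch.

The same pairs, C2 with N4 and C8 with N7, are the ones to look at toward the far side of the saddle. 99% into the stretch of the path in which the bonds change, the electronic energy at B3LYP-D3(BJ)/def2-SVP in the gas phase stands at 13.4 kcal/mol above the minimum at the reactant end of the path; N4-C2 is 1.55 Å long (bond order 0.85), N7-C8 is 2.82 Å long (0.02).

The point at 99% of that stretch is not the path's end: its energy stands 7.7 kcal/mol above the minimum at the product end of the path. The calculation gives a reaction energy of 5.7 kcal/mol in electronic energy between the minima at the two ends of the path at B3LYP-D3(BJ)/def2-SVP in the gas phase.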